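What barrier and what transition state belong to the step `[CH:8]#[N+:1][CH2-:2].C[C:7]#[C:5]C1CCCC1>>C[C:7]1=[C:5](C2CCCC2)[CH2:2][N:1]=[CH:8]1`? The forecaster reasoned that no bond would be broken outright and that the triple bonds would merely become double bonds. It reasoned that the step should therefore run strongly downhill.

The step drawn here, read from left to right, is a 1,3-dipolar cycloaddition of a nitrile ylide to an alkyne. Partner A is `[CH:8]#[N+:1][CH2-:2]`, which bears N1, C2 and C8, and partner B is `C[C:7]#[C:5]C1CCCC1`, which bears C5 and C7.

Read from the drawing, two bonds form, C8-C7 and C2-C5, and the product holds a five-membered ring with one nitrogen in it. C7-C5 is drawn triple in partner B and double in the product. C7 bears a methyl group and C5 a cyclopentyl group. C8 bears one hydrogen and C2 is a methylene end. N1 carries the formal positive charge and C2 the formal negative one.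

The forecaster reasoned that C2 would hold the bulk of the negative charge and, probably mistakenly, that it would be the nucleophilic end of partner A, which in a simple nitrile ylide is usually the nitrile carbon, here C8. From that premise it reasoned that C8 would be the more electrophilic end. The forecaster expected the two alkyl groups to make partner B a modest donor and a poor acceptor. It reasoned that the main interaction would therefore run from the filled orbital of partner A into the empty orbital of partner B. The forecaster expected C2-C5 to be the shorter contact at the transition state and C8-C7 the longer one. It guessed a length for each of the two.

For the height of the climb, the forecaster reasoned that a nitrile ylide would be a highly reactive dipole. It assumed that alkyl groups would deactivate the alkyne only slightly. The forecaster guessed a figure for the barrier from these points, counted from the complex of the two partners. The forecaster concluded that a strong release of energy and an electron-rich dipole should give an early transition state. It pictured both forming bonds as long at that point.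

How long are the two forming bonds at the saddle point? The optimised structure has a C8-C7 distance of 2.47 Å at the transition state. The forecast of 2.60 Å for C8-C7 came out 0.13 Å too long, which counts as a hit. The contact at C5 comes in as a C2-C5 distance of 2.42 Å. The forecast of 2.30 Å for C2-C5 came out 0.12 Å too short, which counts as a hit. C2-C5 at the transition state, 2.42 Å, is shorter than C8-C7, 2.47 Å. For comparison, the ring of the product carries a C8-C7 distance of 1.48 Å at the product end of the path and a C2-C5 distance of 1.51 Å.

How far have these bonds come at the saddle point? Bond orders are Wiberg bond orders in the IAO basis and charges are IAO charges, at B3LYP-D3(BJ)/def2-SVP. On this scale the structure has C8-C7 with a bond order of 0.21 at the transition state and C2-C5 with a bond order of 0.22. Inside the partners it has C7-C5 with a bond order of 2.56 and N1-C2 with a bond order of 1.47. C8-C7 has covered 19% of the way to its product bond order, and C2-C5 has covered 21% of the way to its product bond order. The two forming bonds have made 20% of their change in bond order on average. C2-C5 and C8-C7 are about equally far along at the transition state. The blind forecast that the transition state would be early holds: the transition state is early. Between the two ends, the path runs in one stage.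

Which way does charge pass between the two partners at this point? Partner A has given up 0.07 e of charge at the transition state, and partner B has taken up 0.07 e of charge at the transition state.

What do the frontier orbitals of the separate partners look like? Partner A has the HOMO of partner A at -5.8 eV at B3LYP-D3(BJ)/def2-SVP and the LUMO of partner A at -0.5 eV at B3LYP-D3(BJ)/def2-SVP. Partner B has the HOMO of partner B at -6.7 eV at B3LYP-D3(BJ)/def2-SVP and the LUMO of partner B at 1.0 eV at B3LYP-D3(BJ)/def2-SVP. The gap from the HOMO of partner B to the LUMO of partner A at B3LYP-D3(BJ)/def2-SVP, 6.3 eV, is smaller than the gap from the HOMO of partner A to the LUMO of partner B at B3LYP-D3(BJ)/def2-SVP, 6.8 eV.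

What does it cost to bring the two partners into shape, and what do they get back from each other? Unless something else is named, an energy here is an electronic energy at ωB97X-D/def2-TZVP on geometries from B3LYP-D3(BJ)/def2-SVP in the gas phase and a barrier is counted from the complex of the two partners. The distortion analysis stands at its own level. The electronic distortion energy of partner A at B3LYP-D3(BJ)/def2-SVP in the gas phase, 11.0 kcal/mol, is larger than that of partner B, 9.1 kcal/mol. Against that cost stands an electronic interaction energy of -10.6 kcal/mol between the two distorted partners at the transition state at B3LYP-D3(BJ)/def2-SVP in the gas phase.

How much energy does the whole step release? Across the computed path there is a reaction energy of -88.0 kcal/mol at ωB97X-D/def2-TZVP//B3LYP-D3(BJ)/def2-SVP in the gas phase, in electronic energy, between the minima at the two ends of the path.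

How high, then, is the barrier? In the calculation, keeping the structures of the saddle point and of the minima on both sides as B3LYP-D3(BJ)/def2-SVP gave them, the barrier in electronic energy above the complex of the two partners in the gas phase is 13.6 kcal/mol at B3LYP-D3(BJ)/def2-SVP, 12.6 kcal/mol at B3LYP-D3(BJ)/6-31G(d), 13.8 kcal/mol at M06-2X/6-31G(d), 14.9 kcal/mol at ωB97M-V/def2-TZVP and 16.7 kcal/mol at ωB97X-D/def2-TZVP. The blind forecast of 13.5 kcal/mol for the barrier in electronic energy above the complex of the two partners at ωB97X-D/def2-TZVP//B3LYP-D3(BJ)/def2-SVP in the gas phase came out 3.2 kcal/mol too low.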